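`C=[C:5]([C:1]#N)[CH2:9][CH:6]=O`

Student: If I quote a barrier for this fragmentation, how does the number depend on the level at which it is evaluated?

Tutor: Begin with the ring in which the bonds change. At the saddle point the reacting atoms C1, C5, C9 and C6 form a ring of four atoms. Now read the reactant, `C=[C:5]([C:1]#N)[CH2:9][CH:6]=O`. C5 is the substituted carbon of the alkene; it carries the cyano carbon C1 on one side and the methylene carbon C9 on the other. C9 in turn holds the aldehyde carbon C6. The products are `C=[C:5]=[CH2:9]` and `N#[C:1][CH:6]=O`, so you can tell from the drawings what has to happen. C5-C1 breaks, which takes the cyano group off the alkene. C9-C6 breaks, which frees the formyl group from the methylene carbon. C6-C1 forms, and this new bond joins the two departing groups into one molecule. C9-C5 rises to a double bond, and the three carbons that stay behind become the allene. The whole step reads `C=[C:5]([C:1]#N)[CH2:9][CH:6]=O>>C=[C:5]=[CH2:9].N#[C:1][CH:6]=O`.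

The saddle point and the minima on both sides of it were optimised at B3LYP-D3(BJ)/def2-SVP; every other level enters as a single point on those structures. Two questions are open. By how much does the barrier of this step differ at each of the other levels? And what does the dispersion term by itself do to it?

A convention comes before any energy: barriers are counted from the minimum at the reactant end of the path; unless something else is named they are given in electronic energy, in the gas phase, at B3LYP-D3(BJ)/def2-SVP.

Take the dispersion term as the starting point, with the basis set kept as it is: at B3LYP-D3(BJ)/def2-SVP, in electronic energy, the D3(BJ) dispersion term moves the barrier, counted from the minimum at the reactant end of the path, by 0.3 kcal/mol, which counts as about the same. Now turn to the two levels with the other basis set. For this saddle point, going from B3LYP-D3(BJ)/def2-SVP to M06-2X/def2-TZVP//B3LYP-D3(BJ)/def2-SVP, in electronic energy in the gas phase, raises the barrier, counted from the minimum at the reactant end of the path, by 2.9 kcal/mol. Likewise, going from B3LYP-D3(BJ)/def2-SVP to ωB97M-V/def2-TZVP//B3LYP-D3(BJ)/def2-SVP, in electronic energy in the gas phase, raises the barrier, counted from the minimum at the reactant end of the path, by 3.1 kcal/mol.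

With the shifts told, you can write down the barriers themselves, in the same order of levels. By the calculation, the barrier in electronic energy above the minimum at the reactant end of the path in the gas phase, always with the saddle point and the minima on both sides as optimised at B3LYP-D3(BJ)/def2-SVP, comes to 93.0 kcal/mol at B3LYP-D3(BJ)/def2-SVP, 93.3 kcal/mol at B3LYP/def2-SVP, 95.9 kcal/mol at M06-2X/def2-TZVP and 96.2 kcal/mol at ωB97M-V/def2-TZVP.

Student: And the energy of the products against the reactant?

Tutor: That quantity is counted between the two end minima of the path. At the geometry's own level the step has a reaction energy of 40.9 kcal/mol in electronic energy between the minima at the two ends of the path at B3LYP-D3(BJ)/def2-SVP in the gas phase. Leaving the dispersion term out yields a reaction energy of 40.1 kcal/mol in electronic energy between the minima at the two ends of the path at B3LYP/def2-SVP//B3LYP-D3(BJ)/def2-SVP in the gas phase. The next level in our order gives a reaction energy of 40.7 kcal/mol in electronic energy between the minima at the two ends of the path at M06-2X/def2-TZVP//B3LYP-D3(BJ)/def2-SVP in the gas phase. The remaining one comes to a reaction energy of 41.3 kcal/mol in electronic energy between the minima at the two ends of the path at ωB97M-V/def2-TZVP//B3LYP-D3(BJ)/def2-SVP in the gas phase.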